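A: Start with `CO[C:5](=[CH2:3])[O:6][CH2:7]/[CH:2]=[CH:1]/Oc1ccccc1`. C5 carries a methoxy group and O6, and a double bond ties it to the methylene C3. O6 leads on to the methylene C7, C7 to C2, and a double bond joins C2 to C1, which bears a phenoxy group.

B: So C3 and C1 are the two ends that can meet. Which bonds change?

A: The drawing answers that: `CO[C:5](=[CH2:3])[O:6][CH2:7]/[CH:2]=[CH:1]/Oc1ccccc1>>CO[C:5]([CH2:3][C@@H:1](Oc1ccccc1)[CH:2]=[CH2:7])=[O:6]`. C3-C1 forms and O6-C7 breaks. C5-O6 rises to a double bond and C7-C2 rises to a double bond. C3-C5 drops to a single bond and C2-C1 drops to a single bond. The phenoxy group stays on C1 in the product, `C=C[C@@H](CC(=O)OC)Oc1ccccc1`.

B: Where is the fork, if both sides make and break the same bonds?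

A: In the name of the path. One goes by boat, the other by chair, and both run from the same reactant to the same product. In each, the reacting atoms form a ring of six atoms. At the saddle point those atoms lie roughly as in the boat form of cyclohexane on one path and roughly as in its chair form on the other.

B: What would one expect from the structures alone?

A: The forecaster reasoned that only the shape of the ring would separate the two paths. It argued that the chair would let the methoxy group on C5 and the phenoxy group on C1 take pseudo-equatorial positions, but it was mistaken about the methoxy group, which is pseudo-axial in such a chair. The forecaster pictured the boat with its two allylic fragments eclipsed. The forecaster thought that the boat would push the phenoxy group on C1 toward the methoxy group. The forecaster expected that the chair path would have the lower barrier. It also guessed a size for the gap between the two barriers. Here the level is ωB97M-V/def2-TZVP//B3LYP-D3(BJ)/def2-SVP in the gas phase, energies are told in electronic energy and a barrier is measured from the reactant at its lowest located minimum, save where something else is named. The blind forecast that the chair path would have the lower barrier holds: the barrier in electronic energy above the reactant at its lowest located minimum at ωB97M-V/def2-TZVP//B3LYP-D3(BJ)/def2-SVP in the gas phase on the chair path, 23.1 kcal/mol, is lower than that on the boat path, 24.9 kcal/mol. On the size of the gap, the blind forecast of 6.0 kcal/mol for the gap by which the chair path would lie below the other, both barriers taken in electronic energy above the reactant at its lowest located minimum at ωB97M-V/def2-TZVP//B3LYP-D3(BJ)/def2-SVP in the gas phase, came out 4.2 kcal/mol too large.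

B: What stands between the two paths, then?

A: The chair path is favoured over the boat path, of the paths computed. In the calculation, the barrier in electronic energy above the reactant at its lowest located minimum at ωB97M-V/def2-TZVP//B3LYP-D3(BJ)/def2-SVP in the gas phase of the chair path lies 1.8 kcal/mol below that of the boat path.

B: And the overall step?

A: For the whole step, the reaction energy in electronic energy between the reactant and the product, each at its lowest located minimum at ωB97M-V/def2-TZVP//B3LYP-D3(BJ)/def2-SVP in the gas phase on the boat path, -35.0 kcal/mol, and that on the chair path, -35.0 kcal/mol, are about the same.

B: What do the saddle points themselves look like?

A: The bond orders are of Wiberg's kind, in the IAO basis and the charges are IAO charges, at B3LYP-D3(BJ)/def2-SVP. The transition state is early in both paths.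

B: Of the two drawn bond changes, which has gone further?

A: At the boat transition state, O6-C7 is further along than C3-C1, and O6-C7 is further along than C3-C1 at the chair transition state.

B: Do the two saddle points differ anywhere else?

A: The two paths are about the same in the share of its change in bond order that C3-C1 has made, the share of its change in bond order that O6-C7 has made, the charge on O6, the charge on C7 and the charge on C1, all at the transition state. The two transition states show a charge of -0.41 e on C3 at the boat transition state and a charge of -0.39 e on C3 at the chair transition state.

B: And at B3LYP-D3(BJ)/def2-SVP?

A: There, the barrier in electronic energy above the reactant at its lowest located minimum at B3LYP-D3(BJ)/def2-SVP in the gas phase on the boat path, 18.5 kcal/mol, and that on the chair path, 17.9 kcal/mol, are about the same.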